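I start with what the drawing gives me. The molecule `CC(C)(C)C1=CCC(=O)OC1` holds a six-membered lactone ring. With labels it reads `CC(C)(C)[C:6]1=[CH:9][CH2:1][C:2](=O)[O:7][CH2:5]1`. A tert-butyl group sits on C6. C6 is doubly bonded to C9, and C9 carries one hydrogen. C9 is joined to the methylene carbon C1. C1 stands next to the carbonyl carbon C2. C2 carries the carbonyl oxygen and the ring oxygen O7. O7 is joined to the methylene carbon C5, and C5 links back to C6. That is the whole ring, and I have it walked.

Now the other side of the arrow. I see the diene `[CH2:1]=[CH:9][C:6](=[CH2:5])C(C)(C)C` and carbon dioxide, `O=[C:2]=[O:7]`. C2 leaves with both of its oxygens. The four carbons C1, C9, C6 and C5 stay behind as the chain of the diene, and the tert-butyl group stays on C6.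

So I can write the bond changes down. C1-C2 breaks. C5-O7 breaks. C1-C9 rises to a double bond. C6-C5 rises to a double bond. O7-C2 rises to a double bond. C9-C6 drops to a single bond. Those are all the changes I need to track.

As drawn, from left to right, this step is a retro-hetero-Diels-Alder loss of carbon dioxide from a 3,6-dihydro-2-pyranone to a diene.

Here is what a forecaster expected from the structures alone. It reasoned that the small, very stable leaving fragment and the conjugation of the diene would carry the atoms over a single saddle with no intermediate. The forecaster reasoned that the barrier would be set by two sigma bonds breaking in one step. It reasoned that the departing fragment and the polarising ester oxygen would ease that climb. The two breaking bonds were thought to be unequal. The forecaster argued that cleavage of C5-O7 would be helped by a developing allyl system over C5, C6 and C9. It expected the tert-butyl group on C6 to stabilise a partial positive charge (probably mistakenly, since C6 is the middle carbon of the allyl system and would bear little of that charge), and it expected O7 to hold the negative character as a carboxylate-like fragment. The forecaster thought that C1-C2 would gain less from such polarisation and should lag behind. The forecaster pictured a transition state roughly midway, with the ring partly opened and both bonds stretched.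

That is the plan to test. I turn to the calculation, and I fix my terms once. For energies, barriers are counted from the minimum at the reactant end of the path; unless something else is named they are given in electronic energy, in the gas phase, at B3LYP-D3(BJ)/def2-SVP. For bonds, bond orders are Wiberg bond orders in the IAO basis.

My first question is the shape of the path. How many stages are there? The blind forecast that the path would run in one stage holds: the path runs in one stage.

Next I want the height of that pass. For it the calculation finds a 41.1 kcal/mol barrier in electronic energy above the minimum at the reactant end of the path at B3LYP-D3(BJ)/def2-SVP in the gas phase. Beside it stands a 46.9 kcal/mol barrier in electronic energy above the minimum at the reactant end of the path at ωB97M-V/def2-TZVP//B3LYP-D3(BJ)/def2-SVP in the gas phase. The blind forecast of 42.0 kcal/mol for the barrier in electronic energy above the minimum at the reactant end of the path at B3LYP-D3(BJ)/def2-SVP in the gas phase came out 0.9 kcal/mol too high, which counts as a hit.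

I move on to the location of the summit. Where on the path does it lie? The transition state comes at 51% of the stretch of the path in which the bonds change. The blind forecast that the transition state would be central holds: judged by how far the bond changes have come, the transition state is central.

I stop at that summit and inspect the two bonds that break, since they carry the story. 51% into the stretch of the path in which the bonds change, the electronic energy at B3LYP-D3(BJ)/def2-SVP in the gas phase stands at 41.1 kcal/mol above the minimum at the reactant end of the path; C1-C2 is 1.77 Å long (bond order 0.61), C5-O7 is 2.17 Å long (0.29). Comparing the pair at this geometry, at the transition state, C5-O7 is further along than C1-C2.

One snapshot is not the whole course, so I ask about the sequence. In what order do C1-C2 and C5-O7 move along the path? C5-O7 reaches half of its change at 40% of the stretch of the path in which the bonds change, and C1-C2 reaches half of its change at 59% of that stretch. The blind forecast that C5-O7 would change before C1-C2 along the path holds: along the path C5-O7 changes before C1-C2.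

I have one more place to look. I go to the close of the stretch and read the same two bonds again. 100% into the stretch of the path in which the bonds change, the electronic energy at B3LYP-D3(BJ)/def2-SVP in the gas phase stands at 17.9 kcal/mol above the minimum at the reactant end of the path; C1-C2 is 2.37 Å long (bond order 0.08), C5-O7 is 2.50 Å long (0.02). The point at 100% of that stretch is not the path's end: its energy stands 15.6 kcal/mol above the minimum at the product end of the path. The step as a whole carries a reaction energy of 2.3 kcal/mol in electronic energy between the minima at the two ends of the path at B3LYP-D3(BJ)/def2-SVP in the gas phase.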